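Look at the groups around the reacting atoms in this reaction: `COc1cccc(/[CH:8]=[CH:3]\[CH2:9][SiH3:4])c1>>COc1cccc([C@@H:8]([CH:3]=[CH2:9])[SiH3:4])c1`. The step drawn here, read from left to right, is a 1,3-silyl shift of an allylsilane.

What sits where in the reactant? Start at C8, which stands on the aromatic ring and bears one hydrogen. That ring also carries a methoxy group, meta to the ring carbon that holds C8. A double bond joins C8 to C3, and C3 bears one hydrogen. As drawn, the aromatic ring and C9 stand cis across this double bond. C9 is a methylene group with two neighbours, C3 and Si4. Si4 is the silicon of the silyl group and carries three hydrogens. The chain therefore runs from the ring through C8 and C3 to C9, with the silyl group at its end.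

Which bonds change? Four of them, and they link the four labelled atoms. Si4-C8 forms. Si4-C9 breaks. C9-C3 rises to a double bond. C3-C8 drops to a single bond.

What stays untouched? The methoxy group, the aromatic ring and the three hydrogens on Si4 appear unchanged on both sides of the arrow. No atom enters or leaves, so reactant and product are isomers. Silicon has four bonds on each side: three to hydrogen and one to carbon.

What is new in the product? C8 now bears four different groups: the aromatic ring, one hydrogen, Si4 and C3. It is a stereocentre, drawn as a single configuration. C3 bears one hydrogen and the new double bond, and C9 is a terminal methylene end.

Electronic energies in the gas phase, barriers from the reactant at its lowest located minimum; both levels on geometries from B3LYP-D3(BJ)/def2-SVP. Between B3LYP/def2-SVP and B3LYP-D3(BJ)/def2-SVP this step's barrier moves by -0.3 kcal/mol: from 49.2 kcal/mol to 48.9 kcal/mol. In its class, 138 steps computed alike, the same change comes to -1.6 kcal/mol in the median and to between -2.6 kcal/mol and -0.4 kcal/mol in eight of ten: this step lies over the upper end of that span. A next step of this class computed alike: its barrier at B3LYP/def2-SVP plus the class's median, give or take 1.2 kcal/mol, is what to expect at B3LYP-D3(BJ)/def2-SVP: it held in eight of ten or more of these steps. For this step the sum is 47.6 kcal/mol and the barrier at B3LYP-D3(BJ)/def2-SVP 48.9 kcal/mol: 1.3 kcal/mol apart, outside the allowance; with nothing added the two barriers lie 0.3 kcal/mol apart; this step is one of the 138 steps counted.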